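All the forecaster had to work from was the drawing: the two structures, the bonds that change, the level and the medium, with no number from the calculation. The step is `C[C:8](=O)[O:2]/[C:9](C)=[C:6](/C)[C:1](C(F)(F)F)=[O:7]>>C[C:8](=O)[O:7]/[C:1](C(F)(F)F)=[C:6](/C)[C:9](C)=[O:2]`. As drawn, from left to right, this step is a 1,5-shift of an acyl group between the two oxygens of an enol ester of a 1,3-dicarbonyl compound.

In the reactant the acetyl carbon C8 is bonded to O2, and O2 is attached to C9, which carries a methyl group and is double-bonded to C6. C6 also carries a methyl group and is joined to C1, the ketone carbon, which bears the trifluoromethyl group and O7. In the product C8 is bonded to O7 and O2 is a ketone oxygen on C9. O7-C8 forms and O2-C8 breaks. C1-C6 rises to a double bond, C9-O2 rises to a double bond, O7-C1 drops to a single bond and C6-C9 drops to a single bond.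

The forecaster pictured C8 passing between the two oxygens through a roughly tetrahedral arrangement. It reasoned that the barrier would depend on how well both oxygens can hold C8 at once and on the cost of disturbing the conjugated enol ester. The forecaster argued that the trifluoromethyl group on C1 would make O7 a weaker nucleophile toward C8, and that this would push the barrier up. The forecaster guessed a figure for that barrier from these points. It reasoned that the same group would make the carbonyl at C1 cheap to give up, so reactant and product should lie close in energy. A near match in energy between the two should give a central transition state. The forecaster concluded that O2-C8 and O7-C8 would both be partial bonds at the transition state, with O7-C8 slightly the longer.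

Now the optimised structures. The acetyl carbon starts out with an O2-C8 distance of 1.38 Å at the reactant end of the path. The saddle point has an O2-C8 distance of 1.76 Å at the transition state. The forecast of 1.85 Å for O2-C8 turned out 0.09 Å too long, which counts as a hit. On the incoming side the saddle point has an O7-C8 distance of 1.76 Å. The forecast of 1.92 Å for O7-C8 turned out 0.16 Å too long. O7-C8 at the transition state, 1.76 Å, and O2-C8, 1.76 Å, are about the same. The new bond ends up with an O7-C8 distance of 1.39 Å at the product end of the path.

Bond orders are Wiberg bond orders in the IAO basis and charges are IAO charges, at B3LYP-D3(BJ)/def2-SVP. The saddle point carries a bond order of 0.45 for O7-C8 at the transition state and a bond order of 0.45 for O2-C8. The backbone has a bond order of 1.39 for C1-C6 and a bond order of 1.44 for C9-O2. Beside these stand a bond order of 1.40 for O7-C1 and a bond order of 1.28 for C6-C9. O7-C8 has made 46% of its change in bond order, and O2-C8 has made 55% of its change in bond order. The two forming and breaking bonds have made 50% of their change in bond order on average. The blind forecast that the transition state would be central holds: the saddle point is central. Along the path the bonds change in one stage.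

That leaves the energies. Energies are given in electronic energy at ωB97M-V/def2-TZVP//B3LYP-D3(BJ)/def2-SVP in the gas phase and a barrier is counted from the reactant at its lowest located minimum, unless something else is named. The two ends of the step are separated by a reaction energy of -1.0 kcal/mol between the reactant and the product, each at its lowest located minimum, in electronic energy at ωB97M-V/def2-TZVP//B3LYP-D3(BJ)/def2-SVP in the gas phase. The acetyl shift faces a barrier that comes to 14.8 kcal/mol above the reactant at its lowest located minimum, in electronic energy at ωB97M-V/def2-TZVP//B3LYP-D3(BJ)/def2-SVP in the gas phase. The blind forecast of 31.0 kcal/mol for the barrier in electronic energy above the reactant at its lowest located minimum at ωB97M-V/def2-TZVP//B3LYP-D3(BJ)/def2-SVP in the gas phase turned out 16.2 kcal/mol too high.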